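`[Au+:5]<-1(<-[C:3](C)#[C:4]1c1c(ccc(-c2nnc3c(C(OC3(C)C)(C)C)n2)c1)[NH2:2])<-[C:1]1N(c2c(C)cccc2C)C=CN1c1c(C)cccc1C`

On both sides of the step C1 stays bonded to Au5, and the six-membered ring with three nitrogens stays fused to its five-membered ring with an oxygen and four methyl groups; that is my starting place for your question of which atoms move in this gold step.

Here is the step: `[Au+:5]<-1(<-[C:3](C)#[C:4]1c1c(ccc(-c2nnc3c(C(OC3(C)C)(C)C)n2)c1)[NH2:2])<-[C:1]1N(c2c(C)cccc2C)C=CN1c1c(C)cccc1C>>[Au:5](<-[C:1]1N(c2c(cccc2C)C)C=CN1c1c(cccc1C)C)[C:4]1c2c(ccc(-c3nc4c(C(OC4(C)C)(C)C)nn3)c2)[NH2+:2][C:3]=1C`

Energies and geometries come from a neural network potential named OrbMol v2. At the start Au5 holds C3 and C4, the carbons of the alkyne. C3 carries a methyl group, and C4 sits on an aryl ring with the amino nitrogen N2 on the neighbouring ring carbon. The ligands on Au5 at the start include a dixylyl imidazolylidene carbene. The step is the attack of an ortho heteroatom on an aryl alkyne bound to gold. The whole is a singly charged cation, taken without a counterion. As drawn, C3-N2 forms, and Au5-C3 breaks. At the end a five-membered ring holds N2, C3 and C4, with Au5 on C4 and two hydrogens on N2.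

The drawing leaves questions open. How far apart are C3 and N2 in the transition state? C3-N2 is 2.28 Å in the transition state and 1.52 Å at the end. How much of its hold on C3 has Au5 kept? Au5-C3 is 2.24 Å at the start, 2.69 Å at the saddle point and 3.05 Å at the end. How does Au5 sit on C4 meanwhile? Au5-C4 measures 2.08 Å at the transition state, against 2.24 Å at the start and 2.04 Å at the end. At the start the angle Au5-C4-C3 is 74°, at the transition state 105°, at the end 128°. What happens to the link C4-C3? C4-C3 measures 1.26 Å at the saddle point, against 1.23 Å at the start and 1.33 Å at the end. And the line through C1, Au5 and C4? The angle C1-Au5-C4 is 177° both at the transition state and at the end.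

Now the energies. OrbMol v2 imitates ωB97M-V/def2-TZVPD, and a small network trained at that level on similar steps corrected the electronic energies. The electronic energies hold no zero-point energy. The measure is gas-phase electronic energy, from the starting minimum. The step has to cross a 15.7 kcal/mol barrier. A single initial conformer stands behind the barrier. The end lies 4.2 kcal/mol below the start, which leaves 19.9 kcal/mol for the reverse step.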